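Shown `O=[S@:8]1[CH2:9][CH:7]=[CH:4][C@@H:6](C2CC2)[O:1]1>>O=[S:8]=[O:1].C1CC1/[CH:6]=[CH:4]\[CH:7]=[CH2:9]`, the forecaster pictured a six-membered ring shedding sulfur dioxide. What can anyone read off that drawing before reasoning starts? The ring holds O1, S8, C9, C7, C4 and C6. S8 carries a second oxygen outside the ring, and C6 carries the cyclopropyl group. C9-S8 and C6-O1 break. C7-C4 drops to a single bond, C9-C7 and C4-C6 rise to double bonds, and O1-S8 rises to a double bond. Sulfur dioxide leaves, and the diene `C=C/C=C\C1CC1` remains.

The step drawn here, read from left to right, is a retro-hetero-Diels-Alder loss of sulfur dioxide from a sultine to a diene.

Three questions remain open from the drawing alone: how long the two breaking bonds are at the saddle point, what that saddle point looks like, and what it costs to reach it. The forecaster reasoned that the carbon-sulfur bond would be intrinsically long and weak. It reasoned that sulfur should gain stability on the way to sulfur dioxide. The carbon-oxygen bond at C6 was thought to be polarized, and the forecaster argued that the cyclopropyl group would stabilize positive charge there. The forecaster mistakenly judged that C6 would also be becoming allylic, when C6 is already allylic in the reactant and becomes vinylic in the diene. It expected C6-O1 to stretch, but less far than C9-S8. The forecaster reasoned that a stable gas and a conjugated diene would supply a large driving force. That force should push the transition state toward the reactant side, but the forecaster judged the stretching to be already considerable. It concluded that the transition state would be central. The forecaster reasoned that the cyclopropyl stabilization would lower the barrier a little.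

Each of these claims needs a number behind it, and the geometry comes before the energy. How far apart do C9 and S8 stand? The optimised reactant has a C9-S8 distance of 1.85 Å at the reactant end of the path, and the saddle point has a C9-S8 distance of 2.25 Å at the transition state. The forecast of 2.45 Å for C9-S8 was 0.20 Å too long.

And what of the other ring bond, the one from C6 to O1? Here the calculation has a C6-O1 distance of 1.44 Å at the reactant end of the path, and at the saddle point it has a C6-O1 distance of 2.00 Å at the transition state. For this second distance, the forecast of 2.05 Å for C6-O1 was 0.05 Å too long, which counts as a hit. But C6-O1, though still the shorter bond, has lengthened more than C9-S8, so the guess that it would stretch less far does not hold.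

Geometry tells where the atoms stand, and the price of getting there is a separate question that needs its own yardstick: the level is ωB97M-V/def2-TZVP//B3LYP-D3(BJ)/def2-SVP in the gas phase and the energies are given in electronic energy with zero-point energy, unless something else is named; a barrier is counted from the reactant at its lowest located minimum. What separates the two ends of the step? The computed answer is a 6.2 kcal/mol reaction energy in electronic energy with zero-point energy between the separate, relaxed molecules of the two sides at ωB97M-V/def2-TZVP//B3LYP-D3(BJ)/def2-SVP in the gas phase. At this level and by this measure the step is uphill, so the guess of a large driving force does not hold here. How high is the pass that lies between those two ends? The climb comes out as a 26.4 kcal/mol barrier in electronic energy with zero-point energy above the reactant at its lowest located minimum at ωB97M-V/def2-TZVP//B3LYP-D3(BJ)/def2-SVP in the gas phase. The blind forecast of 24.0 kcal/mol for the barrier in electronic energy with zero-point energy above the reactant at its lowest located minimum at ωB97M-V/def2-TZVP//B3LYP-D3(BJ)/def2-SVP in the gas phase was 2.4 kcal/mol too low.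

One question is still open: how much of each bond survives at the top of that climb? Distances alone are a poor measure of this, and a second scale has to be brought in: the charges are IAO charges and the bond orders are of Wiberg's kind, in the IAO basis, at B3LYP-D3(BJ)/def2-SVP. For the two bonds that break, the bond order of C9-S8 at the transition state, 0.45, is larger than that of C6-O1, 0.37. In the carbon chain the transition state shows C9-C7 with a bond order of 1.35 at the transition state, C4-C6 with a bond order of 1.31 and C7-C4 with a bond order of 1.51. The link between sulfur and the ring oxygen appears as O1-S8 with a bond order of 1.10.

What happens to the charge on the atoms of the departing fragment? The ring oxygen goes from a charge of -0.57 e on O1 at the reactant end of the path to a charge of -0.70 e on O1 at the transition state. Its sulfur neighbour has a charge of 1.25 e on S8 at the reactant end of the path and a charge of 1.25 e on S8 at the transition state.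

That leaves the overall look of the path, and how far along it the saddle point stands. Along the path the bonds change in one stage. C9-S8 stands at 50% of its change in bond order at the transition state, and C6-O1 stands at 60% of its change in bond order. The two breaking bonds have made 55% of their change in bond order on average, and the calculation adds a synchronicity of 0.91 at the transition state. The blind forecast that the transition state would be central holds: this is a central transition state.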